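Three bonds to settle in `CC(C)C[S@@:3](=[O:9])[S:5][CH:2]1CCCC1>>CC(C)C[S:3][OH:9].C1CC[C:2](=[S:5])C1`: H2-O9 has to form, H2-C2 has to break, S5-S3 has to break.

I read the left side atom by atom. C2 is a carbon of the five-membered ring. It carries H2 and S5. S5 is bonded to S3. S3 carries O9 and the branched alkyl chain. Now the right side. S3 keeps the chain and still holds O9, and O9 now carries the former H2. That gives `CC(C)C[S:3][OH:9]`. C2 and S5 leave as `[S:5]=[C:2]1CCCC1`, with the five-membered ring intact. Two more drawn changes go with this. C2-S5 rises to a double bond. S3-O9 drops to a single bond.

I can name the step now. The step drawn here, read from left to right, is a syn elimination of a thiosulfinate over five centres, giving a thiocarbonyl compound and a sulfenic acid.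

At the saddle point the reacting atoms H2, C2, S5, S3 and O9 form a ring of five atoms. That saddle point and the minima on both sides were optimised at B3LYP-D3(BJ)/def2-SVP, in gas phase. Every other level here is a single point on those structures.

So I have questions. How high is the barrier? What does each other level give for this same saddle point? What does the reaction energy come to at each level? How far does each barrier stand from the one at the geometry's own level?

What follows is electronic energy at B3LYP-D3(BJ)/def2-SVP in the gas phase, with each barrier counted from the reactant at its lowest located minimum, wherever nothing else is named.

I begin with the level of the geometry itself, where the calculation gives a 16.4 kcal/mol barrier at B3LYP-D3(BJ)/def2-SVP in the gas phase, in electronic energy, above the reactant at its lowest located minimum. Now the single points, one at a time. The first of them puts the saddle point at an 18.4 kcal/mol barrier at B3LYP/6-31G(d)//B3LYP-D3(BJ)/def2-SVP in the gas phase, in electronic energy, above the reactant at its lowest located minimum. I keep going, and the second brings a 20.4 kcal/mol barrier at M06-2X/6-311+G(d,p)//B3LYP-D3(BJ)/def2-SVP in the gas phase, in electronic energy, above the reactant at its lowest located minimum. The third comes out with a 25.0 kcal/mol barrier at PBE0-D3(BJ)/def2-TZVP//B3LYP-D3(BJ)/def2-SVP in the gas phase, in electronic energy, above the reactant at its lowest located minimum. The fourth has a 19.4 kcal/mol barrier at ωB97X-D/def2-SVP//B3LYP-D3(BJ)/def2-SVP in the gas phase, in electronic energy, above the reactant at its lowest located minimum.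

Now the other end of the path, in the same order. I start again from the level of the geometry, with a reaction energy of 10.5 kcal/mol at B3LYP-D3(BJ)/def2-SVP in the gas phase, in electronic energy, between the separate, relaxed molecules of the two sides. The first single point has a reaction energy of 2.8 kcal/mol at B3LYP/6-31G(d)//B3LYP-D3(BJ)/def2-SVP in the gas phase, in electronic energy, between the separate, relaxed molecules of the two sides. The second has a reaction energy of 4.0 kcal/mol at M06-2X/6-311+G(d,p)//B3LYP-D3(BJ)/def2-SVP in the gas phase, in electronic energy, between the separate, relaxed molecules of the two sides. The third comes out with a reaction energy of 20.7 kcal/mol at PBE0-D3(BJ)/def2-TZVP//B3LYP-D3(BJ)/def2-SVP in the gas phase, in electronic energy, between the separate, relaxed molecules of the two sides. The fourth brings a reaction energy of 6.6 kcal/mol at ωB97X-D/def2-SVP//B3LYP-D3(BJ)/def2-SVP in the gas phase, in electronic energy, between the separate, relaxed molecules of the two sides.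

One job remains: each single point held against the geometry's own barrier, in the same order. For the first single point, with B3LYP-D3(BJ)/def2-SVP as the reference, B3LYP/6-31G(d)//B3LYP-D3(BJ)/def2-SVP gives a barrier, counted from the reactant at its lowest located minimum, that is 2.0 kcal/mol higher, in electronic energy in the gas phase. For the second, with B3LYP-D3(BJ)/def2-SVP as the reference, M06-2X/6-311+G(d,p)//B3LYP-D3(BJ)/def2-SVP gives a barrier, counted from the reactant at its lowest located minimum, that is 4.0 kcal/mol higher, in electronic energy in the gas phase. For the third, with B3LYP-D3(BJ)/def2-SVP as the reference, PBE0-D3(BJ)/def2-TZVP//B3LYP-D3(BJ)/def2-SVP gives a barrier, counted from the reactant at its lowest located minimum, that is 8.6 kcal/mol higher, in electronic energy in the gas phase. And for the fourth, with B3LYP-D3(BJ)/def2-SVP as the reference, ωB97X-D/def2-SVP//B3LYP-D3(BJ)/def2-SVP gives a barrier, counted from the reactant at its lowest located minimum, that is 3.0 kcal/mol higher, in electronic energy in the gas phase. Outside that comparison, ωB97M-V/def2-TZVP, which benchmarks usually find more accurate, gives this step a barrier of 28.7 kcal/mol and a reaction energy of +15.3 kcal/mol on the same geometries.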